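`C1CC1[N+:1](=[CH2:2])[O-:5].c1coc([C:7]#[N:9])n1`

Two things stay the same in both reactions: the molecule with the cyclopropyl ring, and the way the new ring closes. That molecule is `C1CC1[N+:1](=[CH2:2])[O-:5]`, with the cyclopropyl ring on N1, a double bond C2-N1, and a negatively charged O5 on the positively charged N1. The molecule it meets brings a triple bond between C7 and N9 in each case. In each reaction two bonds form, C2-N9 and O5-C7, while C2-N1 drops to a single bond and N9-C7 drops to a double bond. The product holds a five-membered ring of O5, C7, N9, C2 and N1.

What differs is one group, the one on C7. With the oxazol-2-yl group the reaction is `C1CC1[N+:1](=[CH2:2])[O-:5].c1coc([C:7]#[N:9])n1>>c1coc([C:7]2=[N:9][CH2:2][N:1](C3CC3)[O:5]2)n1`, and with the trifluoromethyl group it is `C1CC1[N+:1](=[CH2:2])[O-:5].FC(F)(F)[C:7]#[N:9]>>FC(F)(F)[C:7]1=[N:9][CH2:2][N:1](C2CC2)[O:5]1`. The group stands on C7, an atom that gains a bond, and C7 is bonded to N9, the atom that takes up the other new bond.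

What has to be known? How high is the barrier in each member, what happens at O5-C7 on the changed atom, and what happens at C2-N9, one atom further off? A barrier needs a convention before it means anything: energies are given in electronic energy at ωB97M-V/def2-TZVP//B3LYP-D3(BJ)/def2-SVP in the gas phase, unless something else is named, and a barrier is counted from the separated molecules. As for the change on C7, going from the oxazol-2-yl member to the trifluoromethyl member lowers the barrier in electronic energy above the separated molecules at ωB97M-V/def2-TZVP//B3LYP-D3(BJ)/def2-SVP in the gas phase by 5.7 kcal/mol, from 11.9 kcal/mol to 6.2 kcal/mol.

A difference in barrier says nothing yet about where the atoms stand at the top of the path. The bond on the changed atom comes up for inspection here: how long is O5-C7 at each saddle point? In the optimised structures, O5-C7 at the transition state of the trifluoromethyl member, 1.78 Å, is shorter than that bond at the transition state of the oxazol-2-yl member, 1.90 Å. What of the other new bond, C2-N9, which has N9 as its link to C7? In the calculation, C2-N9 at the transition state of the trifluoromethyl member, 2.13 Å, is longer than that bond at the transition state of the oxazol-2-yl member, 1.97 Å.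

Distances are one measure, and a sceptic wants a second. How far have the two bonds come in terms of bonding? Here a definition is needed: bond orders are Wiberg bond orders in the IAO basis, at B3LYP-D3(BJ)/def2-SVP. On that measure, the mean share of their change in bond order that the two forming bonds have made at the transition state of the oxazol-2-yl member, 41%, and that at the transition state of the trifluoromethyl member, 40%, are about the same. Taking the bonds of one member singly, C2-N9 and O5-C7 are about equally far along at the transition state of the oxazol-2-yl member. How evenly do the bonds change in each member? The computed answer is that the synchronicity at the transition state of the trifluoromethyl member, 0.87, is smaller than that at the transition state of the oxazol-2-yl member, 0.95. Where does each saddle point lie on its path? Here the transition state of the oxazol-2-yl member is central, and the transition state of the trifluoromethyl member is early.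

What does the method used for the geometries give for the two barriers? By that method, the barrier in electronic energy above the separated molecules at B3LYP-D3(BJ)/def2-SVP in the gas phase for the oxazol-2-yl member, 9.5 kcal/mol, is higher than that for the trifluoromethyl member, 3.2 kcal/mol. And where does the step end? On the computed energies, the reaction energy in electronic energy between the separate, relaxed molecules of the two sides at ωB97M-V/def2-TZVP//B3LYP-D3(BJ)/def2-SVP in the gas phase for the trifluoromethyl member, -35.0 kcal/mol, is lower than that for the oxazol-2-yl member, -31.4 kcal/mol.

Does the barrier go with the O5-C7 distance in this pair?

In this pair the lower barrier in electronic energy above the separated molecules at ωB97M-V/def2-TZVP//B3LYP-D3(BJ)/def2-SVP in the gas phase goes with the shorter O5-C7 distance at the transition state.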